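`CC(C)/[CH:7]=[S+:9]/[O-:1].FC(F)(F)[C:6]#[CH:4]>>CC(C)[C@H:7]1[S:9][O:1][C:6](C(F)(F)F)=[CH:4]1`

`Brc1ccc(/[CH:7]=[S+:9]/[O-:1])cc1.FC(F)(F)[C:6]#[CH:4]>>FC(F)(F)[C:6]1=[CH:4][C@@H:7](c2ccc(Br)cc2)[S:9][O:1]1`

The two reactions drawn here belong to one class: read from left to right, each is a 1,3-dipolar cycloaddition of a sulfine (a thiocarbonyl oxide) to an alkyne.

In both the isopropyl member and the 4-bromophenyl member the partner is the same terminal alkyne: C4 carries a hydrogen and C6 carries the trifluoromethyl group. The sulfine core is shared as well. C7 carries one hydrogen and is double-bonded to S9, and S9, drawn with a positive formal charge, is bonded to O1, drawn with a negative one. Two bonds form in each reaction: C7-C4 joins the carbon end of the sulfine to the hydrogen-bearing carbon of the alkyne, and O1-C6 joins the oxygen end to the carbon that bears the trifluoromethyl group. The drawing shows no bond that breaks. In the same step C7-S9 drops to a single bond and C4-C6 drops to a double bond.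

The one group that is changed stands on C7: an isopropyl group in the isopropyl member, a 4-bromophenyl group in the 4-bromophenyl member. It is attached directly to an atom that gains a bond. In the 4-bromophenyl group the bromine stands on the ring carbon opposite the one bonded to C7. Each product is a neutral five-membered ring that runs C7, S9, O1, C6, C4 and back to C7. In this ring S9 has single bonds to C7 and O1, C4 and C6 share a double bond, and C7 carries its hydrogen and the changed group.

The numbers compared are electronic energies in the gas phase; no structure is optimised anew for either level: the geometries are those of B3LYP-D3(BJ)/def2-SVP; the zero of both barriers is the separated molecules; at 1.0 kcal/mol or less a gap counts as too close to call.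

At B3LYP-D3(BJ)/def2-SVP the barrier is 9.2 kcal/mol for the isopropyl member and 8.3 kcal/mol for the 4-bromophenyl member; with 0.9 kcal/mol between the two, the barriers are too close to call.

The isopropyl member comes to a barrier of 17.3 kcal/mol at B3LYP-D3(BJ)/def2-TZVP, the 4-bromophenyl member to one of 15.8 kcal/mol: the two lie 1.5 kcal/mol apart, and the 4-bromophenyl member has the lower barrier.

Going from B3LYP-D3(BJ)/def2-SVP to B3LYP-D3(BJ)/def2-TZVP, the barrier of the isopropyl member moves by +8.1 kcal/mol, that of the 4-bromophenyl member by +7.5 kcal/mol; the 4-bromophenyl member's barrier less the isopropyl member's makes a gap of -0.9 kcal/mol before the change and of -1.5 kcal/mol after, a move of 0.6 kcal/mol.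

For the 562 pairs counted in this class, which 457 reactions make up, a barrier's move has a median size of 8.1 kcal/mol, a gap's move one of 0.6 kcal/mol, and eight of ten gaps move by no more than 1.0 kcal/mol; among the 276 pairs with a called gap at B3LYP-D3(BJ)/def2-SVP the order is the same at B3LYP-D3(BJ)/def2-TZVP for 217, the other way round for none and too close to call for 59; the count holds this pair too.

As for a further pair of this class, the gap at B3LYP-D3(BJ)/def2-SVP carries over to B3LYP-D3(BJ)/def2-TZVP as it is, within 1.0 kcal/mol in eight cases of ten; against a gap's 0.6 kcal/mol, a barrier's own median move is 8.1 kcal/mol: twice as much or more; what is counted is how the change of level carries through a pair, not the error of either level.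

The gap of this pair moves by 0.6 kcal/mol, which lies within the 1.0 kcal/mol of eight in ten; too close to call at B3LYP-D3(BJ)/def2-SVP, the pair's order is called at B3LYP-D3(BJ)/def2-TZVP: the 4-bromophenyl member has the lower barrier.

How often such an estimate holds was counted on some computed cases of the class; for further cases it may hold less often.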